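`C[C:4]#[N+:8][N-:3]/[C:5](C)=[C:6](/F)[CH3:1]`

Note to self, start at the drawing. C4 carries a methyl group and a triple bond to N8, which bears the formal plus charge. N3, next along, bears the formal minus charge and is bonded to C5. C5 carries a methyl group and a double bond to C6; C6 carries fluorine and the methyl carbon C1, and H1 is one of the hydrogens on C1. The reaction as drawn: `C[C:4]#[N+:8][N-:3]/[C:5](C)=[C:6](/F)[CH3:1]>>C/[CH:4]=[N:8]/[N:3]=[C:5](/C)[C:6](F)=[CH2:1]`. The step drawn here, read from left to right, is a [1,6] shift of hydrogen from a methyl group, cis to the dipole on the far carbon of the vinyl group, to the nitrile carbon of an N-vinyl nitrile imine, giving an azine. This shift is one of two rival steps of this nitrile imine, and this calculation does not show it to beat the other, ring closure to a 4H-pyrazole. H1 passes from C1 to C4: H1-C1 breaks and H1-C4 forms. C1-C6 rises to a double bond, C6-C5 drops to a single bond, and C5-N3 rises to a double bond. N8-C4 is drawn triple on the left and double on the right. The product has no formal charges; C4 carries the former H1, its methyl group and the double bond to N8, and C1 is a methylene end on C6. Nothing was optimised in a solvent model: the gas-phase geometries are kept, and the energy in such a model is computed on them as they are; each barrier stands above the reactant at its lowest located minimum; the barriers told here are electronic energies, all at B3LYP-D3(BJ)/def2-SVP. This step's barrier is 24.3 kcal/mol in the gas phase and 23.8 kcal/mol in a conductor-like polarizable continuum model of acetonitrile, and the shift is -0.5 kcal/mol. Looking at all 99 counted steps of this class, the shifts centre on a median of -0.7 kcal/mol, with eight of ten inside -1.1 kcal/mol to -0.3 kcal/mol; this step does not belong to those counted and lies within that span. When a further step of the class is taken up, to get the barrier in the conductor-like model of acetonitrile, take 0.7 kcal/mol off the one in the gas phase; the margin on that is 0.4 kcal/mol, the span's greatest distance from the median; the margin speaks of the shift alone and leaves open whether the continuum model is right; at 0.4 kcal/mol the margin is over half of the median's 0.7 kcal/mol: the rule says which way the barrier shifts rather than how far. For the step at hand, 24.3 kcal/mol less 0.7 kcal/mol gives 23.6 kcal/mol; the barrier computed in the conductor-like model of acetonitrile is 23.8 kcal/mol; the gap, 0.2 kcal/mol, lies inside the margin; without the 0.7 kcal/mol of the rule the gap is 0.5 kcal/mol.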